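`C/[N+:1]([CH2-:3])=[CH:6]/c1ccc(F)cc1.C[CH:7]=[CH2:4]>>C[N:1]1[CH2:3][CH2:4][C@@H:7](C)[C@H:6]1c1ccc(F)cc1`

`C/[N+:1]([CH2-:3])=[CH:6]/c1ccc(F)cc1.FC(F)(F)[CH:7]=[CH2:4]>>C[N:1]1[CH2:3][CH2:4][C@@H:7](C(F)(F)F)[C@H:6]1c1ccc(F)cc1`

The pair shown is made of two reactions of a single class: each time, from left to right as drawn, a 1,3-dipolar cycloaddition of an azomethine ylide to an alkene.

Same in the methyl member and the trifluoromethyl member: the left-hand side holds one azomethine ylide, built on the chain C3, N1, C6. N1 carries a methyl group and the formal positive charge, and it is double-bonded to C6. C3 is a methylene end with the formal negative charge. C6 carries one hydrogen and a para-fluorophenyl group. The second molecule on the left is an alkene with a double bond between C4, its methylene end, and C7. The right-hand side of each reaction is a single molecule with no formal charges, built around a five-membered ring whose atoms, in order, are N1, C3, C4, C7 and C6.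

Bonds, once for both reactions: C6-C7 forms and C3-C4 forms, and these two new bonds close the ring. C6-N1 drops to a single bond, and C7-C4 drops to a single bond. No atom pair joined on the left is separated on the right.

The one changed group: the methyl member has a methyl group on C7, and the trifluoromethyl member has a trifluoromethyl group on C7. C7 is itself an atom whose bonds change, so the group sits directly on such an atom. On the left that atom is an alkene carbon; on the right it is a ring carbon bonded to C4 and C6.

At neither level is a structure relaxed again: reactants and products stand as optimised at B3LYP-D3(BJ)/def2-SVP; gas phase and electronic energy are common to the four reaction energies; reaction energies are ranked with their signs, the more negative being the lower, and not ranked at 1.0 kcal/mol or less apart; for both members the reaction energy is taken between the separate, relaxed molecules of the two sides, right-hand side less left-hand side.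

For the reaction energy at B3LYP-D3(BJ)/def2-SVP the calculation returns -64.4 kcal/mol for the methyl member and -67.8 kcal/mol for the trifluoromethyl member, so that the trifluoromethyl member lies 3.4 kcal/mol lower.

The methyl member's reaction energy at B3LYP-D3(BJ)/def2-TZVP amounts to -56.8 kcal/mol, the trifluoromethyl member's to -58.5 kcal/mol: the trifluoromethyl member is lower in reaction energy by 1.7 kcal/mol.

Run the trifluoromethyl member's reaction forwards and the methyl member's backwards, on paper: the energy of that exchange is the trifluoromethyl member's reaction energy less the methyl member's.

On going from B3LYP-D3(BJ)/def2-SVP to B3LYP-D3(BJ)/def2-TZVP the reaction energy of the methyl member shifts by +7.6 kcal/mol, the one of the trifluoromethyl member by +9.3 kcal/mol; the difference between the two changes by 1.7 kcal/mol, from -3.4 kcal/mol to -1.7 kcal/mol.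

The count for this class covers 603 pairs built from 487 reactions: signs aside, the median is 6.9 kcal/mol for a reaction energy's shift and 0.5 kcal/mol for a difference's change, and 1.1 kcal/mol bounds the change in eight pairs out of ten; a lower member is named at B3LYP-D3(BJ)/def2-SVP in 488 pairs; at B3LYP-D3(BJ)/def2-TZVP that member stays lower in 441, gives way in none, and the call is too close in 47; this pair is one of the pairs counted for the class.

In the case of one more pair from this class, the difference at B3LYP-D3(BJ)/def2-SVP is kept as the estimate at B3LYP-D3(BJ)/def2-TZVP, with 1.1 kcal/mol either way covering eight cases out of ten; the lower member stays the lower in 441 of 488 pairs that can be ranked; for a single reaction energy the median shift is 6.9 kcal/mol: at least twice a difference's 0.5 kcal/mol; the 1.1 kcal/mol reflects how the differences scatter, not how accurate either level is.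

This pair: a change of 1.7 kcal/mol in the difference, outside the 1.1 kcal/mol that covers eight pairs in ten; at B3LYP-D3(BJ)/def2-SVP as at B3LYP-D3(BJ)/def2-TZVP, the lower reaction energy belongs to the trifluoromethyl member.

How often such an estimate holds was counted on some computed cases of the class; for further cases it may hold less often.

On the same geometries the more reliable ωB97M-V/def2-TZVP gives reaction energies of -71.2 kcal/mol for the methyl member and -73.8 kcal/mol for the trifluoromethyl member.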